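`[H]/N=[C:2](/N)[N+:3](=[C:1](C)C)[CH-:4]C`

Notes to self on this step: C4-C2 has to form and C2-N3 has to break, in `[H]/N=[C:2](/N)[N+:3](=[C:1](C)C)[CH-:4]C>>[H]/N=[C:2](/N)[CH:4](C)[N:3]=[C:1](C)C`. Reading the drawing, C2 carries two nitrogens, one doubly bonded with a hydrogen on it and one amino nitrogen. C1 carries two methyl groups, and C4 carries one methyl group and one hydrogen. N3 has a formal positive charge and C4 a formal negative charge in the reactant, and the product drawing has no formal charges. So C2 leaves N3 and ends up on C4, taking both of its nitrogens along. C4-N3 is drawn single and C1-N3 double in both structures. At the saddle point, C2, N3 and C4 form a three-membered ring, and C1-N3 lies outside that ring.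

The geometry comes from B3LYP-D3(BJ)/def2-SVP in the gas phase. The saddle point and the minima on both sides were optimised there, and every other level here is a single point on those structures. Open questions: how high is this saddle point, and how far does that number differ from level to level? What about the reaction energy?

Convention for these notes: barriers are counted from the minimum at the reactant end of the path; unless something else is named they are given in electronic energy, in the gas phase, at B3LYP-D3(BJ)/def2-SVP. On the optimised structures, the calculation finds a barrier in electronic energy above the minimum at the reactant end of the path at B3LYP-D3(BJ)/def2-SVP in the gas phase that comes to 29.3 kcal/mol. Keeping the basis set in the name and taking the plain functional, the same geometries yield a barrier in electronic energy above the minimum at the reactant end of the path at B3LYP/def2-SVP//B3LYP-D3(BJ)/def2-SVP in the gas phase that comes to 28.3 kcal/mol. The remaining level, on those geometries, brings a barrier in electronic energy above the minimum at the reactant end of the path at M06-2X/def2-TZVP//B3LYP-D3(BJ)/def2-SVP in the gas phase that comes to 28.8 kcal/mol.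

Now the product end of the step. For the level of the geometry, the two minima are separated by a -39.3 kcal/mol reaction energy in electronic energy between the minima at the two ends of the path at B3LYP-D3(BJ)/def2-SVP in the gas phase. The next entry in my notes is a -40.8 kcal/mol reaction energy in electronic energy between the minima at the two ends of the path at B3LYP/def2-SVP//B3LYP-D3(BJ)/def2-SVP in the gas phase. The last one is a -44.5 kcal/mol reaction energy in electronic energy between the minima at the two ends of the path at M06-2X/def2-TZVP//B3LYP-D3(BJ)/def2-SVP in the gas phase.

Back to the saddle point, and the size of the differences in its barrier, in the same order of levels. Set against B3LYP-D3(BJ)/def2-SVP, B3LYP/def2-SVP//B3LYP-D3(BJ)/def2-SVP moves the barrier, counted from the minimum at the reactant end of the path, by 1.0 kcal/mol, which counts as about the same, both in electronic energy in the gas phase. For the remaining level, set against B3LYP-D3(BJ)/def2-SVP, M06-2X/def2-TZVP//B3LYP-D3(BJ)/def2-SVP moves the barrier, counted from the minimum at the reactant end of the path, by 0.5 kcal/mol, which counts as about the same, both in electronic energy in the gas phase.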